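`C1CCC(C[CH2:1][N+:7]#[C-:6])C1>>C1CCC(C[CH2:1][C:6]#[N:7])C1`

`FC(F)(F)C[CH2:1][N+:7]#[C-:6]>>FC(F)(F)C[CH2:1][C:6]#[N:7]`

As drawn, from left to right, either reaction is a rearrangement of an isocyanide to a nitrile.

The single change between the two structures is the group at the end of the carbon chain: the cyclopentyl member carries a saturated ring of five carbon atoms, joined through one ring carbon, and the trifluoromethyl member carries a carbon bearing three fluorine atoms. The rest of each reactant is the same. C1 is a methylene carbon bonded to a second methylene and to N7, which is formally positive and triple-bonded to the terminal C6, formally negative. The changed group stands on the second methylene: it is on no reacting atom and one carbon removed from C1. In both reactions C1-C6 forms and C1-N7 breaks. C6 and N7 remain triple-bonded, and the formal charges are gone in the products. Each product is a nitrile, with N7 as its terminal atom and the changed group still on the second methylene.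

Every barrier below is an electronic energy at B3LYP-D3(BJ)/def2-SVP; both media use one set of geometries, optimised in the gas phase; both members' barriers are counted from the reactant at its lowest located minimum; which barrier is the lower is said only for gaps over 1.0 kcal/mol. The barriers in the gas phase are 43.1 kcal/mol for the cyclopentyl member and 43.9 kcal/mol for the trifluoromethyl member; the gap, 0.8 kcal/mol, is too close to call. For the cyclopentyl member the barrier in a conductor-like polarizable continuum model of toluene is 43.4 kcal/mol, for the trifluoromethyl member it is 44.5 kcal/mol; between the two lies a gap of 1.1 kcal/mol, the cyclopentyl member being the lower. From the gas phase to the conductor-like model of toluene the cyclopentyl member's barrier moves by +0.3 kcal/mol and the trifluoromethyl member's by +0.6 kcal/mol; taken as the trifluoromethyl member's barrier less the cyclopentyl member's, the gap is +0.8 kcal/mol in the gas phase and +1.1 kcal/mol in the conductor-like model of toluene, a move of 0.3 kcal/mol. Among 134 counted pairs that 132 reactions of the class form, barriers move by 0.3 kcal/mol in the median, gaps by 0.1 kcal/mol, each taken without its sign; in eight of ten pairs the gap moves by 0.2 kcal/mol at most; among the 17 pairs with a called gap in the gas phase the order is the same in the conductor-like model of toluene for 11, the other way round for none and too close to call for 6; the count takes in this pair too. When a further pair of the class is taken up, what the gap is in the gas phase serves as the estimate in the conductor-like model of toluene, and eight of ten stay within 0.2 kcal/mol of that; the barriers themselves move at least twice as far: 0.3 kcal/mol in the median against 0.1 kcal/mol; the 0.2 kcal/mol comes from the spread of the gaps' moves and says nothing of the error of the continuum model. This pair's gap moves by 0.3 kcal/mol, beyond the allowance of 0.2 kcal/mol; too close to call in the gas phase, the pair's order is called in the conductor-like model of toluene: the cyclopentyl member has the lower barrier.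

How often such an estimate holds was counted on some computed cases of the class; for further cases it may hold less often.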